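The bonds to make in `N#CC[C:9](CC#N)=[S+:3][O-:7].C[C:8]#[CH:4]>>C[C:8]1=[CH:4][C:9](CC#N)(CC#N)[S:3][O:7]1` are C9-C4 and O7-C8, while C9-S3 drops to a single bond and C4-C8 goes from a triple to a double bond. The step drawn here, read from left to right, is a 1,3-dipolar cycloaddition of a sulfine (a thiocarbonyl oxide) to an alkyne. The sulfine is `N#CC[C:9](CC#N)=[S+:3][O-:7]`: C9 is doubly bonded to S3 and also bears two cyanomethyl groups, S3 carries the formal plus charge, and O7, singly bonded to S3, carries the formal minus charge. The alkyne is `[CH:4]#[C:8]C`, propyne: C4 is its terminal carbon, with one hydrogen, and C8 bears the methyl group. Note the orientation as drawn: the terminal alkyne carbon meets the sulfine carbon, and the methyl-bearing alkyne carbon meets the sulfine oxygen. The product is `C[C:8]1=[CH:4][C:9](CC#N)(CC#N)[S:3][O:7]1`, a neutral five-membered ring of C9, C4, C8, O7 and S3, with no formal charge on S3 or O7. All barriers rest on electronic energies from B3LYP-D3(BJ)/def2-SVP; barriers are heights above the separated molecules; a solvent model enters by single points alone, on the geometries optimised in the gas phase. For this step a barrier of 10.1 kcal/mol in the gas phase stands beside one of 12.5 kcal/mol in a conductor-like polarizable continuum model of toluene, a shift of +2.4 kcal/mol with the change of medium. In the class as counted, 695 steps, the median shift of the barrier is +1.7 kcal/mol; eight of ten lie between +0.9 kcal/mol and +2.3 kcal/mol; this step belongs to those counted and lies above that span. For a further step that belongs to this class, the class's rule gives that step's barrier in the conductor-like model of toluene as the one in the gas phase plus 1.7 kcal/mol; the margin that goes with the estimate is 0.8 kcal/mol, the farthest that the span runs from its median; the margin speaks of the shift alone and leaves open whether the continuum model is right. This step's barrier by the rule is 10.1 kcal/mol plus 1.7 kcal/mol, which is 11.8 kcal/mol; in the conductor-like model of toluene the calculation finds 12.5 kcal/mol, a distance of 0.7 kcal/mol, inside the margin; had nothing been added, 2.4 kcal/mol would lie between the two; a step past the span's end nearer the median may still be inside the margin, which goes by the longer side. Oxidised sulfur needs a larger basis than def2-SVP. This step's gas-phase barrier is better taken from ωB97M-V/def2-TZVP, which on the same geometries gives 19.7 kcal/mol.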